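`CO[C:4](=[S:5])[O:3][c:7]1ccc(C(F)(F)F)cc1`

How high is the climb when an aryl ring leaves oxygen for sulfur across the single carbon C4?

The step as drawn is `CO[C:4](=[S:5])[O:3][c:7]1ccc(C(F)(F)F)cc1>>CO[C:4]([S:5][c:7]1ccc(C(F)(F)F)cc1)=[O:3]`.

The step drawn here, read from left to right, is a 1,3 shift of an aryl group from oxygen to sulfur in O-aryl thiono compounds.

Which bonds have to change? Compare the two sides atom by atom. C7, the ring carbon at the point of attachment, is bound to O3 on the left and to S5 on the right, so C7-S5 forms and C7-O3 breaks. C4 stands between O3 and S5 and also carries the methoxy group. C4-S5 is drawn double on the left and drops to a single bond on the right, while O3-C4 rises to a double bond. The ring has six carbon atoms. Its trifluoromethyl group stands para to C7.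

How long are the two reacting bonds at the transition state? The optimised structure has 2.28 Å for C7-S5 and 1.82 Å for C7-O3 at the transition state. For scale, the path has C7-O3 measuring 1.39 Å at the reactant end of the path and C7-S5 measuring 1.78 Å at the product end of the path.

For the next question, by bond order is meant the Wiberg bond order in the IAO basis, by charge the IAO charge, at B3LYP-D3(BJ)/def2-SVP. How far have the two reacting bonds come, and where between reactant and product does this structure lie? The transition state carries a C7-S5 bond order of 0.54 at the transition state and a C7-O3 bond order of 0.45. On average the two forming and breaking bonds stand at 53% of their change in bond order, and the transition state is central.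

What happens meanwhile in the carbon-oxygen and carbon-sulfur bonds around C4? The calculation has an O3-C4 bond order of 1.39 at the transition state and a C4-S5 bond order of 1.29.

Which of the two heteroatoms gives up electrons on the way to the transition state? On the oxygen side, the calculation has O3 with a charge of -0.31 e at the reactant end of the path and O3 with a charge of -0.39 e at the transition state. On the sulfur side, it has S5 with a charge of -0.18 e at the reactant end of the path and S5 with a charge of -0.04 e at the transition state.

Is there a stopping point along the way? The path has a single stage.

Now the opening question can be settled. Unless the sentence names something else, read every energy as electronic energy at PBE0-D3(BJ)/def2-TZVP on geometries from B3LYP-D3(BJ)/def2-SVP in the gas phase and every barrier as measured from the reactant at its lowest located minimum. The step has to pass a barrier that comes to 40.9 kcal/mol in electronic energy above the reactant at its lowest located minimum at PBE0-D3(BJ)/def2-TZVP//B3LYP-D3(BJ)/def2-SVP in the gas phase.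

Where does the step end? The calculation arrives at a reaction energy of -15.3 kcal/mol in electronic energy between the reactant and the product, each at its lowest located minimum at PBE0-D3(BJ)/def2-TZVP//B3LYP-D3(BJ)/def2-SVP in the gas phase.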